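Start with the ring as drawn. `COC(=O)C[C:1]1=[CH:2][C@H:6](C)[O:3][C:4](=O)[CH2:5]1` is a six-membered lactone. C4 is the carbonyl carbon of the lactone, and it carries O3 on one side and the methylene carbon C5 on the other. O3 is bonded to C6, which bears a methyl group and one hydrogen. C6 is bonded to C2, and C2 carries one hydrogen and a double bond to C1. C1 closes the ring through C5 and also carries the side chain, a methylene group leading to the methyl ester.

Two bonds must break to release carbon dioxide: C5-C4 and C6-O3. O3-C4 rises to a double bond in the departing carbon dioxide. C5-C1 rises to a double bond, and C5 ends up as a methylene end. C1-C2 drops to a single bond, and C2-C6 rises to a double bond. The ester side chain stays on C1 throughout.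

Both paths make and break exactly these bonds. The fork lies in one place, the geometry at the new double bond C2-C6. One path gives the E-alkene `C=C(/C=C/C)CC(=O)OC`, and the other gives the Z-alkene `C=C(/C=C\C)CC(=O)OC`. Written out with labels, the two steps are `COC(=O)C[C:1]1=[CH:2][C@H:6](C)[O:3][C:4](=O)[CH2:5]1>>COC(=O)C[C:1](/[CH:2]=[CH:6]/C)=[CH2:5].O=[C:4]=[O:3]` and `COC(=O)C[C:1]1=[CH:2][C@H:6](C)[O:3][C:4](=O)[CH2:5]1>>COC(=O)C[C:1](/[CH:2]=[CH:6]\C)=[CH2:5].O=[C:4]=[O:3]`.

What can the structures alone say about this fork? The forecaster reasoned that the methyl on C6 would settle the matter. The forecaster pictured that methyl turning outward on the way to the E-alkene, and it pictured the same methyl turning inward over the ring on the way to the Z-alkene. It reasoned that the inward methyl would pass close to the hydrogen on C2 and to an oxygen of the departing carbon dioxide, but it was mistaken about that hydrogen: an inward methyl turns away from it and towards C5. The forecaster expected that the E-alkene path would have the lower barrier. It guessed that the gap would be the price of one pseudo-axial methyl set against one pseudo-equatorial methyl.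

A word on the energies: the level is ωB97M-V/def2-TZVP//B3LYP-D3(BJ)/def2-SVP in the gas phase and the energies are given in electronic energy, unless something else is named; a barrier is counted from the reactant at its lowest located minimum. The blind forecast that the E-alkene path would have the lower barrier holds: the barrier in electronic energy above the reactant at its lowest located minimum at ωB97M-V/def2-TZVP//B3LYP-D3(BJ)/def2-SVP in the gas phase on the Z-alkene path, 48.1 kcal/mol, is higher than that on the E-alkene path, 39.8 kcal/mol. As for the size of the gap, the blind forecast of 2.5 kcal/mol for the gap by which the E-alkene path would lie below the other, both barriers taken in electronic energy above the reactant at its lowest located minimum at ωB97M-V/def2-TZVP//B3LYP-D3(BJ)/def2-SVP in the gas phase, came out 5.8 kcal/mol too small. The E-alkene path is favoured over the Z-alkene path, of the paths computed: the barrier in electronic energy above the reactant at its lowest located minimum at ωB97M-V/def2-TZVP//B3LYP-D3(BJ)/def2-SVP in the gas phase of the E-alkene path lies 8.3 kcal/mol below that of the Z-alkene path.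

Now to the transition states themselves, with C5-C4 and C6-O3 as the bonds to watch. Charges are IAO charges and bond orders are Wiberg bond orders in the IAO basis, at B3LYP-D3(BJ)/def2-SVP. How far along is each path at its saddle point? The transition state is central in both paths. On the Z-alkene side, at the Z-alkene transition state, C6-O3 is further along than C5-C4. Turning to the other path, at the E-alkene transition state, C5-C4 is less advanced than C6-O3. Put the two transition states next to each other and the two paths are about the same in the mean share of their change in bond order that the two breaking bonds have made, the charge on C5, the charge on C6, the charge on O3, the charge on C4 and the synchronicity, all at the transition state.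

The products, as drawn, differ at C2-C6, E in one and Z in the other, and each comes with carbon dioxide. For the whole step, the reaction energy in electronic energy between the separate, relaxed molecules of the two sides at ωB97M-V/def2-TZVP//B3LYP-D3(BJ)/def2-SVP in the gas phase on the E-alkene path, 3.9 kcal/mol, is lower than that on the Z-alkene path, 8.9 kcal/mol. One last pair of barriers: the barrier in electronic energy above the reactant at its lowest located minimum at B3LYP-D3(BJ)/def2-SVP in the gas phase on the Z-alkene path, 40.5 kcal/mol, is higher than that on the E-alkene path, 33.0 kcal/mol.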